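`CC[C@H:6](COC)[C:8](=O)[N:9]=[N+:1]=[N-:3]`

A: Start with the groups. C6 carries a hydrogen, an ethyl group and a methoxymethyl group, and next to it stands the carbonyl carbon C8, which holds the azide chain N9, N1, N3. The step as drawn is `CC[C@H:6](COC)[C:8](=O)[N:9]=[N+:1]=[N-:3]>>CC[C@H:6](COC)[N:9]=[C:8]=O.[N:1]#[N:3]`.

B: As drawn, from left to right, this step is a Curtius rearrangement.

A: C6-C8 breaks, C6-N9 forms, N9-N1 breaks, and C8-N9 rises to a double bond.

B: What could one say about the barrier from the structures alone?

A: The forecaster reasoned that a secondary carbon like C6 would migrate more readily than a primary one. It thought the alkyl substituents would stabilise positive character developing on C6.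

B: And the energy of the whole step?

A: The forecaster reasoned that the dinitrogen triple bond and the cumulated isocyanate would outweigh the lost carbon-carbon single bond and azide bonds. It expected a step that runs downhill.

B: How high is the climb, then?

A: First the convention: the level is ωB97M-V/def2-TZVP//B3LYP-D3(BJ)/def2-SVP in the gas phase and the energies are given in electronic energy, unless something else is named; a barrier is counted from the reactant at its lowest located minimum. The calculation finds a barrier of 27.5 kcal/mol in electronic energy above the reactant at its lowest located minimum at ωB97M-V/def2-TZVP//B3LYP-D3(BJ)/def2-SVP in the gas phase. The blind forecast of 27.0 kcal/mol for the barrier in electronic energy above the reactant at its lowest located minimum at ωB97M-V/def2-TZVP//B3LYP-D3(BJ)/def2-SVP in the gas phase came out 0.5 kcal/mol too low, which counts as a hit.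

B: Now the vibrations. What does zero-point energy do?

A: That brings us to a barrier of 24.6 kcal/mol in electronic energy with zero-point energy above the reactant at its lowest located minimum at ωB97M-V/def2-TZVP//B3LYP-D3(BJ)/def2-SVP in the gas phase. Next comes a barrier of 25.1 kcal/mol in enthalpy above the reactant at its lowest located minimum at ωB97M-V/def2-TZVP//B3LYP-D3(BJ)/def2-SVP in the gas phase.

B: And the free energy of activation?

A: It is the height of the saddle point above the reactant with thermal motion and disorder counted in. The step has a barrier of 24.1 kcal/mol in free energy (harmonic, 1 atm) above the reactant at its lowest located minimum at ωB97M-V/def2-TZVP//B3LYP-D3(BJ)/def2-SVP in the gas phase. The other standard state gives a barrier of 24.1 kcal/mol in free energy (harmonic, 1 M) above the reactant at its lowest located minimum at ωB97M-V/def2-TZVP//B3LYP-D3(BJ)/def2-SVP in the gas phase.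

B: What about the treatment of the low modes?

A: Here we have a barrier of 24.3 kcal/mol in free energy (low modes after Grimme, 1 atm) above the reactant at its lowest located minimum at ωB97M-V/def2-TZVP//B3LYP-D3(BJ)/def2-SVP in the gas phase. With the other standard state it is a barrier of 24.3 kcal/mol in free energy (low modes after Grimme, 1 M) above the reactant at its lowest located minimum at ωB97M-V/def2-TZVP//B3LYP-D3(BJ)/def2-SVP in the gas phase.

B: Does the path itself begin at the lowest minimum?

A: The minimum at the reactant end of the path is a starting point of its own. There the calculation has a barrier of 26.1 kcal/mol in electronic energy above the minimum at the reactant end of the path at ωB97M-V/def2-TZVP//B3LYP-D3(BJ)/def2-SVP in the gas phase.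

B: Where does the step lead?

A: To `CC[C@H](COC)N=C=O` and `N#N`. The step has a reaction energy in electronic energy between the minima at the two ends of the path at ωB97M-V/def2-TZVP//B3LYP-D3(BJ)/def2-SVP in the gas phase that comes to -54.9 kcal/mol. Beside it stands a reaction energy in electronic energy between the minima at the two ends of the path at B3LYP-D3(BJ)/def2-SVP in the gas phase that comes to -47.1 kcal/mol. Then comes a reaction energy in electronic energy between the separate, relaxed molecules of the two sides at ωB97M-V/def2-TZVP//B3LYP-D3(BJ)/def2-SVP in the gas phase that comes to -54.8 kcal/mol. The blind forecast of -42.0 kcal/mol for the reaction energy in electronic energy between the separate, relaxed molecules of the two sides at ωB97M-V/def2-TZVP//B3LYP-D3(BJ)/def2-SVP in the gas phase came out 12.8 kcal/mol too high.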